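`COC(=O)[C:8]1=[C:5](c2ccccc2)[CH2:1][C:9](=O)[O:4][CH2:6]1`

A methyl ester group sits on C8 and a phenyl group on C5, and these two carbons share the only carbon-carbon double bond of the ring in `COC(=O)[C:8]1=[C:5](c2ccccc2)[CH2:1][C:9](=O)[O:4][CH2:6]1`. Next to C5 stands C1, a methylene carbon, which is bonded to the carbonyl carbon C9; next to C8 stands C6, a second methylene carbon, which is bonded to the ring oxygen O4. O4 in turn is bonded to C9, so the ring counts six atoms and contains a cyclic ester. The carbonyl carbon of the methyl ester group is a different atom from C9 and stands outside the ring. The reaction as drawn is `COC(=O)[C:8]1=[C:5](c2ccccc2)[CH2:1][C:9](=O)[O:4][CH2:6]1>>COC(=O)[C:8]([C:5](c1ccccc1)=[CH2:1])=[CH2:6].O=[C:9]=[O:4]`. Reading the two sides against each other, one molecule gives two. Two bonds break, C1-C9 and C6-O4, and both lie in the ring. They flank O4-C9, so C9, O4 and the carbonyl oxygen on C9 leave as one unit, `O=[C:9]=[O:4]`, in which O4-C9 rises to a double bond. C9 ends with two carbon-oxygen double bonds and no bond to carbon. The four carbons C1, C5, C8 and C6 stay linked as a chain and make up the diene `[CH2:6]=[C:8]([C:5](=[CH2:1])c1ccccc1)C(=O)OC`. In that chain C1-C5 rises to a double bond, C8-C6 rises to a double bond, and C5-C8 drops to a single bond. C1 and C6 become the two methylene ends, each with the two hydrogens it bore in the ring, so no hydrogen changes its place. The phenyl group stays on C5 and the ester group stays on C8, the two inner carbons of the chain. No pair of atoms becomes newly bonded. Every one of the six ring bonds changes, and in electron-pushing terms three pairs of electrons are redistributed around the ring. Each number in a solvent rests on single points at the gas-phase geometries, in electronic energy at B3LYP-D3(BJ)/def2-SVP, and is set against the gas phase; the barrier is counted from the minimum at the reactant end of the path; up to 0.5 kcal/mol counts as about the same. For this fragmentation the calculation arrives at a barrier of 38.8 kcal/mol in the gas phase. The conductor-like model lowers the barrier by 1.4 kcal/mol in acetonitrile and lowers it by 0.7 kcal/mol in toluene. SMD lowers the barrier by 0.6 kcal/mol in acetonitrile and leaves it unchanged to the tenth of a kcal/mol in toluene: the second counts as about the same as in the gas phase. The two continuum models part most for acetonitrile: SMD gives a barrier 0.8 kcal/mol higher than the conductor-like model. The charges are IAO charges. The labelled atoms are C1, C5, C6, C8, C9 and O4, the atoms of the drawn ring, and at them C1-C9 and C6-O4 break, C1-C5, C8-C6 and O4-C9 each rise to a double bond, and C5-C8 drops to a single bond. Signs aside, the labelled atoms bear 0.23 e more charge at the transition state than at the reactant end of the path. Take 100 steps computed alike whose labelled atoms bear over 0.10 e more charge, signs aside, at the transition state: acetonitrile in the conductor-like model lowers the barrier in 64 of them, leaves it about the same in 20 and raises it in 16; this step is among the 64 with the lower barrier; in SMD acetonitrile lowers this step's barrier.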